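The ring to look at is the one that the reacting atoms form at the saddle point of `CC(=O)O[C:8]([CH:5]=[CH2:7])=[CH2:1].C[C:9](C(=O)C(F)(F)F)=[CH2:3]>>CC(=O)O[C:8]1=[CH:5][CH2:7][CH2:3][C@@:9](C)(C(=O)C(F)(F)F)[CH2:1]1`: six atoms, C1, C8, C5, C7, C3 and C9. As drawn, from left to right, this step is a Diels-Alder reaction. The shape of this saddle point is exo.

In the diene, `[CH2:7]=[CH:5][C:8](=[CH2:1])OC(C)=O`, C1 and C7 are the two methylene ends, and C8 carries the acetoxy group. The partner, `[CH2:3]=[C:9](C)C(=O)C(F)(F)F`, has the methylene end C3 and the carbon C9, which carries a methyl group and the trifluoroacetyl group. Reading across to the product, `CC(=O)O[C:8]1=[CH:5][CH2:7][CH2:3][C@@:9](C)(C(=O)C(F)(F)F)[CH2:1]1`, C7-C3 forms and C1-C9 forms. C5-C8 rises to a double bond. C7-C5 drops to a single bond, C8-C1 drops to a single bond and C3-C9 drops to a single bond.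

The saddle point and the minima on both sides were optimised at B3LYP-D3(BJ)/def2-SVP, and every other level here is a single point on those structures. As someone planning this reaction, I have two questions. How high is the barrier on the way to that product? And how far apart do the levels put that number?

Unless something else is named, an energy here is an electronic energy at B3LYP-D3(BJ)/def2-SVP in the gas phase and a barrier is counted from the separated molecules. The starting number for this step is a barrier that comes to 7.6 kcal/mol above the separated molecules, in electronic energy at B3LYP-D3(BJ)/def2-SVP in the gas phase. The next single point returns a barrier that comes to 18.5 kcal/mol above the separated molecules, in electronic energy at B3LYP/def2-SVP//B3LYP-D3(BJ)/def2-SVP in the gas phase. A further one, with another basis set, has a barrier that comes to 6.5 kcal/mol above the separated molecules, in electronic energy at B3LYP-D3(BJ)/6-31G(d)//B3LYP-D3(BJ)/def2-SVP in the gas phase. Then comes a barrier that comes to 15.3 kcal/mol above the separated molecules, in electronic energy at M06-2X/def2-TZVP//B3LYP-D3(BJ)/def2-SVP in the gas phase. The last two single points share a name apart from the basis set: one has a barrier that comes to 6.1 kcal/mol above the separated molecules, in electronic energy at PBE0-D3(BJ)/def2-SVP//B3LYP-D3(BJ)/def2-SVP in the gas phase, and the other has a barrier that comes to 9.6 kcal/mol above the separated molecules, in electronic energy at PBE0-D3(BJ)/def2-TZVP//B3LYP-D3(BJ)/def2-SVP in the gas phase.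

Now the far end of the path: what does the whole step release in energy at each level? The level of the geometry puts it at a reaction energy that comes to -45.2 kcal/mol between the separate, relaxed molecules of the two sides, in electronic energy at B3LYP-D3(BJ)/def2-SVP in the gas phase. In the same order as before, the single points report a reaction energy that comes to -35.2 kcal/mol between the separate, relaxed molecules of the two sides, in electronic energy at B3LYP/def2-SVP//B3LYP-D3(BJ)/def2-SVP in the gas phase, and then a reaction energy that comes to -45.5 kcal/mol between the separate, relaxed molecules of the two sides, in electronic energy at B3LYP-D3(BJ)/6-31G(d)//B3LYP-D3(BJ)/def2-SVP in the gas phase. After those stands a reaction energy that comes to -44.3 kcal/mol between the separate, relaxed molecules of the two sides, in electronic energy at M06-2X/def2-TZVP//B3LYP-D3(BJ)/def2-SVP in the gas phase. The last pair has a reaction energy that comes to -55.3 kcal/mol between the separate, relaxed molecules of the two sides, in electronic energy at PBE0-D3(BJ)/def2-SVP//B3LYP-D3(BJ)/def2-SVP in the gas phase and a reaction energy that comes to -48.6 kcal/mol between the separate, relaxed molecules of the two sides, in electronic energy at PBE0-D3(BJ)/def2-TZVP//B3LYP-D3(BJ)/def2-SVP in the gas phase.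

Back to the barrier, since that is the number a chemist carries away. How large is each gap to the level of the geometry? Taking the single points in the same order, with B3LYP-D3(BJ)/def2-SVP as the reference, B3LYP/def2-SVP//B3LYP-D3(BJ)/def2-SVP gives a barrier, counted from the separated molecules, that is 10.9 kcal/mol higher, in electronic energy in the gas phase. For the change of basis set, with B3LYP-D3(BJ)/def2-SVP as the reference, B3LYP-D3(BJ)/6-31G(d)//B3LYP-D3(BJ)/def2-SVP gives a barrier, counted from the separated molecules, that is 1.1 kcal/mol lower, in electronic energy in the gas phase. Next in line, with B3LYP-D3(BJ)/def2-SVP as the reference, M06-2X/def2-TZVP//B3LYP-D3(BJ)/def2-SVP gives a barrier, counted from the separated molecules, that is 7.7 kcal/mol higher, in electronic energy in the gas phase. Of the last pair, with B3LYP-D3(BJ)/def2-SVP as the reference, PBE0-D3(BJ)/def2-SVP//B3LYP-D3(BJ)/def2-SVP gives a barrier, counted from the separated molecules, that is 1.5 kcal/mol lower, in electronic energy in the gas phase. And for its partner, with B3LYP-D3(BJ)/def2-SVP as the reference, PBE0-D3(BJ)/def2-TZVP//B3LYP-D3(BJ)/def2-SVP gives a barrier, counted from the separated molecules, that is 2.0 kcal/mol higher, in electronic energy in the gas phase.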